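Which bonds change in the step `C/[CH:5]=[N:3]\C(N)=O>>C/[C-:5]=[NH+:3]\C(N)=O`, and what does its barrier come to in two kinds of calculation?

N3-H5 has to form and C5-H5 has to break. The class of this step gathers steps that start from one molecule, drawn from two public data sets and recomputed alike, in each of which, as here, a hydrogen-nitrogen bond forms and a carbon-hydrogen bond breaks. Membership goes by the changing bonds and by which of them share an atom, not by what else the molecule bears; the largest member has 9 non-hydrogen atoms.

The reactant is a neutral open-chain imine of six non-hydrogen atoms. C5 is the imine carbon: it carries a methyl group, H5 and a double bond to N3, and H5 is the one hydrogen on that carbon. N3 is the imine nitrogen. It bears no hydrogen in the reactant, and beside its double bond to C5 it has a single bond to a carbonyl carbon. That carbonyl carbon also carries a terminal amino group, which makes the substituent on N3 a carbamoyl group. H5 has to pass from C5 to N3, the atom directly bonded to C5. At the saddle point, C5, N3 and H5 form a ring of three atoms. The product is an isomer of the reactant, and the N3-H5 bond is new in it. N3 now bears the former H5, the carbamoyl group, its link to C5 and a formal positive charge. C5 now bears the methyl group, its link to N3 and a formal negative charge, with no hydrogen left on it.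

Both barriers are electronic energies in the gas phase, counted from the minimum at the reactant end of the path, on geometries from B3LYP-D3(BJ)/def2-SVP. The barrier of this step: 81.9 kcal/mol at B3LYP/def2-SVP; 82.2 kcal/mol at B3LYP-D3(BJ)/def2-SVP; the move, +0.3 kcal/mol. Over 223 steps of the class, computed alike, that change has a median of -0.2 kcal/mol; its middle eight tenths run from -0.6 kcal/mol to +0.2 kcal/mol: this step lies over the upper end of that span. In the median the class hardly moves, by -0.2 kcal/mol: what matters is the allowance; for a next step computed alike expect the barrier at B3LYP-D3(BJ)/def2-SVP within 0.4 kcal/mol of its barrier at B3LYP/def2-SVP plus the class's median: the sum lay that near in eight of ten or more of the steps counted. With nothing added this step's barriers at B3LYP/def2-SVP and at B3LYP-D3(BJ)/def2-SVP lie 0.3 kcal/mol apart; the sum with the median, 81.7 kcal/mol, is 0.5 kcal/mol off, outside the allowance; on this step the median added makes the miss larger, not smaller. This step belongs to the 223 steps counted.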